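Isobutyl member: `CC(C)C/[CH:7]=[CH:3]/[CH2:2][SiH:9](C)C>>CC(C)C[C@H:7]([CH:3]=[CH2:2])[SiH:9](C)C`. Phenoxy member: `C[SiH:9](C)[CH2:2]/[CH:3]=[CH:7]/Oc1ccccc1>>C[SiH:9](C)[C@H:7](Oc1ccccc1)[CH:3]=[CH2:2]`. Each of the two reactions drawn here, read from left to right, is a 1,3-silyl shift of an allylsilane.

One swap separates the two structures: the group on C7 is an isobutyl group in the isobutyl member and a phenoxy group in the phenoxy member. Everything else in the reactants is shared. Each has a three-carbon allyl chain of C2, C3 and C7, with a methylene at C2 and a double bond between C3 and C7. Si9 sits on C2 and carries two methyl groups and one hydrogen. In the isobutyl member, C7 is attached to the methylene carbon of the isobutyl group. In the phenoxy member, C7 is attached to the oxygen, which links it to a phenyl ring. Position to remember: the varied group sits directly on C7, a reacting atom and the one that takes the new bond to silicon. Bond changes, the same for both members: Si9-C7 forms and Si9-C2 breaks. C3-C7 drops to a single bond, and C2-C3 rises to a double bond. Each product is an isomer of its reactant: C7 bears Si9, one hydrogen, the varied group and C3, while C2 and C3 make up a terminal vinyl group.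

The zero of both barriers is the reactant at its lowest located minimum; both kinds of energy are computed on one set of geometries, optimised at B3LYP-D3(BJ)/def2-SVP, with the harmonic frequencies from there; the level B3LYP-D3(BJ)/def2-SVP and the gas phase apply to every barrier here; a gap is called only where it is larger than 1.0 kcal/mol; for the free energies every molecule counts as an ideal gas at 1 atm and 298.15 K.

The isobutyl member comes to a barrier of 51.3 kcal/mol in electronic energy, the phenoxy member to one of 53.1 kcal/mol; the gap is 1.8 kcal/mol, and the lower barrier is the isobutyl member's.

In free energy the calculation gives 51.3 kcal/mol for the isobutyl member and 53.3 kcal/mol for the phenoxy member; the gap is 2.0 kcal/mol, and the lower barrier is the isobutyl member's.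

Going from electronic energy to free energy, the barrier of the isobutyl member moves by 0.0 kcal/mol, that of the phenoxy member by +0.2 kcal/mol; taken as the phenoxy member's barrier less the isobutyl member's, the gap is +1.8 kcal/mol in electronic energy and +2.0 kcal/mol in free energy, a move of 0.2 kcal/mol.

Across 257 counted pairs of 198 reactions in this class, a gap moves by 0.3 kcal/mol in the median where a barrier moves by 0.4 kcal/mol (sizes alone), and by 0.6 kcal/mol or less in eight pairs of ten; among the 166 pairs with a called gap in electronic energy the order is the same in free energy for 153, the other way round for none and too close to call for 13; this pair is one of those counted.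

Should a further pair of this class come up, what the gap is in electronic energy serves as the estimate in free energy, and eight of ten stay within 0.6 kcal/mol of that; a single barrier moves further, though by less than twice as much: 0.4 kcal/mol in the median against 0.3 kcal/mol; these numbers are on the change of the kind of energy alone, not on how true the harmonic treatment is.

Here the gap moves by 0.2 kcal/mol, which is within the allowance of 0.6 kcal/mol; the order of the two holds, with the isobutyl member the lower in electronic energy as in free energy.

How often such an estimate holds was counted on some computed cases of the class; for further cases it may hold less often.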